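The reaction as drawn, `C[C:8](=[CH2:4])[CH2:6][S@:7](C)=[N:3]C(=O)C(F)F>>C[C:8]([CH2:4][N:3](C(=O)C(F)F)[S:7]C)=[CH2:6]`, has S7 carrying a methyl group and the methylene carbon C6, while N3, double-bonded to S7, carries a difluoroacetyl group. The step drawn here, read from left to right, is a [2,3] rearrangement of an allyl sulfilimine to an N-allyl sulfenamide. C6 is joined to C8, which bears a methyl group and a double bond to the terminal methylene carbon C4. S7 is a stereocentre as drawn. The C6-S7 bond breaks and the C4-N3 bond forms. C4-C8 drops to a single bond, and C8-C6 rises to a double bond. The sulfur-nitrogen bond, drawn double on the left, is drawn single on the right. In the product, `[CH2:6]=[C:8](C)[CH2:4][N:3]([S:7]C)C(=O)C(F)F`, N3 bears C4, S7 and the difluoroacetyl group, and S7 bears N3 and its methyl group, with no stereocentre left. C4 is now a methylene carbon between N3 and C8, and C6 is the terminal methylene of the new double bond. The geometries come from B3LYP-D3(BJ)/def2-SVP; the barriers, electronic energies in the gas phase, count from the reactant at its lowest located minimum. This step's barrier reads 12.5 kcal/mol at B3LYP-D3(BJ)/def2-SVP and 25.0 kcal/mol at ωB97M-V/def2-TZVP, a move by +12.5 kcal/mol. In its class 70 steps are computed alike, median move +10.6 kcal/mol; eight of ten of those steps lie between +9.0 kcal/mol and +12.0 kcal/mol: this step lies over the upper end of that span. The class's median added to the barrier at B3LYP-D3(BJ)/def2-SVP estimates the barrier at ωB97M-V/def2-TZVP for a next step computed alike, 1.6 kcal/mol being the allowance: in the class itself that held for eight of ten or more of the steps. By themselves this step's two barriers differ by 12.5 kcal/mol; adding the median gives 23.1 kcal/mol and leaves 1.9 kcal/mol: outside the allowance. This step belongs to the 70 steps counted.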